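`Clc1ccc([C:4]#[CH:3])cc1.C1CO[BH:8]O1`

A para-chlorophenyl ring sits on C4 and a hydrogen sits on C3 of the terminal alkyne, while H8 and two ring oxygens sit on B8 of the borane: `Clc1ccc([C:4]#[CH:3])cc1.C1CO[BH:8]O1>>Clc1ccc(/[CH:4]=[CH:3]/[B:8]2OCCO2)cc1`. As drawn, from left to right, this step is a hydroboration of an alkyne by a free monomeric borane, boron and hydrogen adding to one side over four centres.

What are the two molecules? One is an aryl alkyne, with a carbon-carbon triple bond at the end of its chain, and the chlorine stands on the benzene ring opposite that chain. The other is a cyclic borane. Its two oxygens are linked by a two-carbon bridge, and the boron between them completes a five-membered ring.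

Which bonds change, and between which atoms? The B8-H8 bond breaks. The C3-B8 bond forms at the end carbon of the alkyne, and the C4-H8 bond forms at the carbon that bears the aryl ring. C3-C4 is drawn as a triple bond in the alkyne and as a double bond in the product.

What is new in the product? C3 now bears the boron ring, C4 bears the former H8 beside the aryl ring, and the two rings stand trans across the new double bond.

On geometries from B3LYP-D3(BJ)/def2-SVP throughout: electronic energies in the gas phase, with barriers from the separated molecules. At B3LYP-D3(BJ)/def2-SVP this step's barrier is 32.9 kcal/mol, at B3LYP-D3(BJ)/def2-TZVP 37.8 kcal/mol: a move by +4.9 kcal/mol. Computed alike, 126 steps of its class show a median move of +4.9 kcal/mol; eight of ten are found in the span from +3.5 kcal/mol to +6.2 kcal/mol: this step lies inside that span. For a next step of this class computed alike, add the class's median to its barrier at B3LYP-D3(BJ)/def2-SVP and allow 1.4 kcal/mol either way for the barrier at B3LYP-D3(BJ)/def2-TZVP: eight of ten or more of the steps counted came within the allowance. Left as they are, this step's two barriers are 4.9 kcal/mol apart; the class's median added gives a sum of 37.8 kcal/mol, 0.0 kcal/mol away: within the allowance. None of the 126 steps counted is this step.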